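`Cl[C:1]([CH:2]=[CH2:4])=[CH2:7].CN(C)C(=O)C[CH:8]=[O:9]`

Start with what sits where. The chlorine is on C1, an inner carbon of the diene, and C1 also carries the methylene end C7, while C2 leads on to the other end, C4. In the other partner the aldehyde carbon C8 has a methylene next to it, and that methylene carries the dimethylamide group.

The reaction as drawn is `Cl[C:1]([CH:2]=[CH2:4])=[CH2:7].CN(C)C(=O)C[CH:8]=[O:9]>>CN(C)C(=O)C[C@H:8]1[CH2:7][C:1](Cl)=[CH:2][CH2:4][O:9]1`.

The step drawn here, read from left to right, is a hetero-Diels-Alder reaction of a diene with a heterodienophile.

C7-C8 and C4-O9 are the new bonds, and they close a six-membered ring. C1-C7, C2-C4 and C8-O9 drop to single bonds, and C1-C2 rises to a double bond.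

From the structures one would expect the chlorine to change the diene only slightly. The forecaster reasoned that the amide-bearing methylene would activate the aldehyde only modestly. Such an aldehyde would be a sluggish partner, so the forecaster expected a barrier like that of a thermal, uncatalysed reaction of a simple aldehyde. For the overall energy, the forecaster reasoned that two pi bonds would be traded for two sigma bonds. It argued that the lost carbon-oxygen double bond was very strong too, and it concluded that the net gain would fall short of an all-carbon case.

To put figures on the step, here the level is ωB97M-V/def2-TZVP//B3LYP-D3(BJ)/def2-SVP in the gas phase, energies are told in electronic energy and a barrier is measured from the separated molecules, save where something else is named. The calculation gives a barrier that comes to 25.6 kcal/mol in electronic energy above the separated molecules at ωB97M-V/def2-TZVP//B3LYP-D3(BJ)/def2-SVP in the gas phase.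

The blind forecast of 27.0 kcal/mol for the barrier in electronic energy above the separated molecules at ωB97M-V/def2-TZVP//B3LYP-D3(BJ)/def2-SVP in the gas phase was 1.4 kcal/mol too high, which counts as a hit.

Start the count from the point where the partners have come together, and the saddle point shows a barrier that comes to 27.7 kcal/mol in electronic energy above the complex of the two partners at ωB97M-V/def2-TZVP//B3LYP-D3(BJ)/def2-SVP in the gas phase.

The two starting points can also be set side by side at the level used to optimise the structures. Counted from the complex of the two partners the barrier in electronic energy at B3LYP-D3(BJ)/def2-SVP in the gas phase is 3.8 kcal/mol higher than counted from the separated molecules. The depth of the complex is no sharp number here: in a double-zeta basis close partners borrow each other's basis functions, and that lowers both the complex and the transition state by a few kcal/mol against the separated molecules.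

Now keep the structures and change the method. One set of structures, the saddle point and the minima on both sides as optimised at B3LYP-D3(BJ)/def2-SVP, gives a barrier in electronic energy above the separated molecules in the gas phase of 20.1 kcal/mol at B3LYP-D3(BJ)/def2-SVP, 26.1 kcal/mol at B3LYP/6-31G(d), 19.2 kcal/mol at B3LYP-D3(BJ)/6-31G(d), 20.6 kcal/mol at PBE0-D3(BJ)/def2-TZVP and 25.6 kcal/mol at ωB97M-V/def2-TZVP. Taking these one at a time, in electronic energy in the gas phase, the change from B3LYP-D3(BJ)/def2-SVP to B3LYP/6-31G(d)//B3LYP-D3(BJ)/def2-SVP raises the barrier, counted from the separated molecules, by 6.0 kcal/mol. Next, in electronic energy in the gas phase, the change from B3LYP-D3(BJ)/def2-SVP to B3LYP-D3(BJ)/6-31G(d)//B3LYP-D3(BJ)/def2-SVP moves the barrier, counted from the separated molecules, by 0.9 kcal/mol: the two values count as about the same. Then, in electronic energy in the gas phase, the change from B3LYP-D3(BJ)/def2-SVP to PBE0-D3(BJ)/def2-TZVP//B3LYP-D3(BJ)/def2-SVP moves the barrier, counted from the separated molecules, by 0.5 kcal/mol: the two values count as about the same.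

What remains is the surrounding medium. the barrier, counted from the separated molecules, moves by 0.2 kcal/mol on the way from the gas phase into a conductor-like polarizable continuum model of acetonitrile, at B3LYP-D3(BJ)/def2-SVP, in electronic energy: the two values count as about the same. The barrier, counted from the separated molecules, moves by 0.2 kcal/mol on the way from the gas phase into the SMD (solvation model based on density) continuum model of acetonitrile, at B3LYP-D3(BJ)/def2-SVP, in electronic energy: the two values count as about the same. The barrier, counted from the separated molecules, moves by 0.2 kcal/mol on the way from the gas phase into a conductor-like polarizable continuum model of toluene, at B3LYP-D3(BJ)/def2-SVP, in electronic energy: the two values count as about the same. The barrier, counted from the separated molecules, moves by 0.1 kcal/mol on the way from the gas phase into the SMD (solvation model based on density) continuum model of toluene, at B3LYP-D3(BJ)/def2-SVP, in electronic energy: the two values count as about the same.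

That leaves the ring itself, `CN(C)C(=O)C[C@H]1CC(Cl)=CCO1`. The step ends with a reaction energy of -29.9 kcal/mol in electronic energy between the separate, relaxed molecules of the two sides at ωB97M-V/def2-TZVP//B3LYP-D3(BJ)/def2-SVP in the gas phase.

The blind forecast of -18.0 kcal/mol for the reaction energy in electronic energy between the separate, relaxed molecules of the two sides at ωB97M-V/def2-TZVP//B3LYP-D3(BJ)/def2-SVP in the gas phase was 11.9 kcal/mol too high.

The path has a reaction energy of -27.7 kcal/mol in electronic energy between the minima at the two ends of the path at ωB97M-V/def2-TZVP//B3LYP-D3(BJ)/def2-SVP in the gas phase. The optimisation level shows a reaction energy of -25.3 kcal/mol in electronic energy between the minima at the two ends of the path at B3LYP-D3(BJ)/def2-SVP in the gas phase.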